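`c1cc([C:9]#[N+:8][S-:1])ccc1C1CC1.Cl[C:2]#[CH:3]`

The bonds to make and to change are C9-C2, S1-C3, C9-N8 and C2-C3, and all four can be read off the drawing: `c1cc([C:9]#[N+:8][S-:1])ccc1C1CC1.Cl[C:2]#[CH:3]>>Cl[c:2]1[c:9](-c2ccc(C3CC3)cc2)[n:8][s:1][cH:3]1`. As drawn, from left to right, this step is a 1,3-dipolar cycloaddition of a nitrile sulfide to an alkyne.

The nitrile sulfide `[S-:1][N+:8]#[C:9]c1ccc(C2CC2)cc1` carries its reacting atoms in a row of three: C9, N8 and S1. C9 is tied to N8 by a triple bond, and N8 is tied to S1 by a single bond. N8 carries the formal positive charge and S1 the formal negative charge. C9 also bears a benzene ring, and at the para position of that ring sits a cyclopropyl group, a three-membered ring of carbon. Neither ring has a bond on the list of changes. The alkyne `[CH:3]#[C:2]Cl` has two carbons, C2 and C3, joined by a triple bond. C2 bears a chlorine atom and C3 bears a hydrogen atom.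

Two bonds form, one at each end of the row of three. C2, the carbon with the chlorine, bonds to C9, the carbon with the benzene ring. C3, the carbon with the hydrogen, bonds to S1. N8 gains no new partner and stays between C9 and S1.

The product `Cl[c:2]1[cH:3][s:1][n:8][c:9]1-c1ccc(C2CC2)cc1` has one new five-membered ring, an isothiazole made of S1, N8, C9, C2 and C3, and it carries no formal charges. In this ring C9 bears the benzene ring, C2 the chlorine and C3 the hydrogen. C9-N8 and C2-C3, drawn as triple bonds in the two starting molecules, are now bonds of that ring.

Geometries from B3LYP-D3(BJ)/def2-SVP; on them electronic energies in the gas phase, barriers from the separated molecules. -7.7 kcal/mol: by so much this step's barrier moves from B3LYP/def2-SVP, 16.3 kcal/mol, to B3LYP-D3(BJ)/def2-SVP, 8.6 kcal/mol. The 298 steps of its class computed alike show -8.1 kcal/mol in the median for that change, eight of ten between -10.0 kcal/mol and -6.1 kcal/mol: this step lies inside that span. A next step of this class computed alike: its barrier at B3LYP/def2-SVP plus the class's median, give or take 2.0 kcal/mol, is what to expect at B3LYP-D3(BJ)/def2-SVP: it held in eight of ten or more of these steps. Tried on this step: 8.2 kcal/mol expected, 8.6 kcal/mol found at B3LYP-D3(BJ)/def2-SVP: off by 0.4 kcal/mol, inside the allowance.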